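What happens to this ring closure when the fluorine on the side chain of the triple bond is swapped for a trifluoromethyl group?

Let us begin with what the drawings show. The fluoro member is `CCC/[C:3](C)=[S+:9]/[O-:2].FC[C:8]#[CH:1]>>CCC[C@@:3]1(C)[S:9][O:2][CH:1]=[C:8]1CF`, and the trifluoromethyl member is `CCC/[C:3](C)=[S+:9]/[O-:2].FC(F)(F)C[C:8]#[CH:1]>>CCC[C@:3]1(C)[S:9][O:2][CH:1]=[C:8]1CC(F)(F)F`. In both, C3 carries a propyl group and a methyl group and is double-bonded to S9, and S9 is joined to O2. S9 has a formal positive charge and O2 a formal negative one. The other molecule has a triple bond between C8 and C1. C1 carries a hydrogen, and C8 carries a methylene group. That methylene group is where the members part: it bears a fluorine atom in the fluoro member and a trifluoromethyl group in the trifluoromethyl member. The changed group therefore sits on the carbon next to C8, a reacting atom, and everything attached to C3, S9, O2 and C1 is the same in both.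

Two bonds form, C3-C8 and O2-C1, and they close a five-membered ring of C3, S9, O2, C1 and C8. C3-S9 drops to a single bond, and C8-C1 goes from a triple to a double bond.

That leaves three questions. Does a change beyond C8 reach the barrier? Does it touch the new bond at C8 in particular? And where does each reaction end?

Take the barrier to begin with. Unless the sentence names something else, read every energy as electronic energy at ωB97M-V/def2-TZVP on geometries from B3LYP-D3(BJ)/def2-SVP in the gas phase and every barrier as measured from the separated molecules. Going to the barrier itself, from the trifluoromethyl member to the fluoro member the barrier in electronic energy above the separated molecules at ωB97M-V/def2-TZVP//B3LYP-D3(BJ)/def2-SVP in the gas phase goes down by 1.2 kcal/mol, from 25.3 kcal/mol to 24.1 kcal/mol.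

Now look at the two transition states, one at a time. Bond orders are Wiberg bond orders in the IAO basis, at B3LYP-D3(BJ)/def2-SVP. Start with C3-C8, the new bond at the carbon that carries the changed side chain, and hold it against O2-C1. How far has each come? Here at the transition state of the trifluoromethyl member, O2-C1 and C3-C8 are about equally far along. Turning to the other member, at the transition state of the fluoro member, O2-C1 and C3-C8 are about equally far along.

How do the members compare in those shares of change? The two members are about the same in the mean share of their change in bond order that the two forming bonds have made, the share of its change in bond order that C3-C8 has made, the share of its change in bond order that O2-C1 has made and the synchronicity, all at the transition state. And where on the path does each saddle point stand? In the calculation, the transition state is early in both members.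

Each path ends in its own ring, `CCC[C@@]1(C)SOC=C1CF` for the fluoro member and `CCC[C@]1(C)SOC=C1CC(F)(F)F` for the trifluoromethyl member. For these end points, the reaction energy in electronic energy between the separate, relaxed molecules of the two sides at ωB97M-V/def2-TZVP//B3LYP-D3(BJ)/def2-SVP in the gas phase for the fluoro member, -51.0 kcal/mol, is lower than that for the trifluoromethyl member, -47.3 kcal/mol.

Finally, set beside those barriers the pair from the geometry calculation: the barrier in electronic energy above the separated molecules at B3LYP-D3(BJ)/def2-SVP in the gas phase for the trifluoromethyl member, 15.5 kcal/mol, is higher than that for the fluoro member, 14.4 kcal/mol.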